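The bonds that form and break are read from the step itself. `[Pd+:3]<-1<-2([c:6]3c(Br)cc(C4C[C@@H](N(C(N)=S)N=4)c4ccc(Cl)cc4)cc3)(<-[P:1](C)(C)CC[P:5]2(C)C)<-[CH2:2]=[CH:4]1C#N>>[Pd+:3]<-12<-3(<-[c:6]4(ccc(c[c]14Br)C1C[C@H](c4ccc(cc4)Cl)N(C(=S)N)N=1)[CH2:2][C@@H:4]2C#N)<-[P:1](C)(CC[P:5]3(C)C)C`. In the drawing C6-C2 forms while Pd3-C2 breaks and Pd3-C6 loosens. The step is an insertion of an alkene into a bond between cationic palladium and an aryl carbon. In the starting complex Pd3 bears bis(dimethylphosphino)ethane, and its other partners are the aryl carbon C6 and the alkene C2-C4, which bears a nitrile on C4. Both energies and geometries come from OrbMol v2, a neural network potential. The whole holds a single positive charge overall, with no counterion. The aryl ring carries bromine on the carbon beside C6, and it also carries a pyrazoline ring bearing a thiourea group and a chlorophenyl group. On Pd3, C6 lies opposite P1 at the start and C4 opposite P5 at the end, and no rearranged form was computed. The alkene starts in the plane of the other ligands, so no turn from an upright form is in the barrier. At the end the ring that moved is held side-on by Pd3, through C6 and a neighbouring carbon, drawn as two arrows.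

The forecaster had the drawing, the kind of step, the method and a note on the starting form, but no number. The forecaster reasoned that a cationic metal held by a tight, strongly donating diphosphine, with aryl and alkene already neighbours, stood ready for migration. The nitrile made the alkene a poor donor and a good acceptor, and C2 looked the more electrophilic end, so C6 was judged to migrate there and leave the metal on C4, a bond the nitrile stabilised. The forecaster judged the barrier moderate, with the bromine adding some crowding as the ring turned and the distant heterocycle counting for little. The phosphorus across from the aryl was taken to weaken the metal-aryl bond. The forecaster expected clear exothermicity from trading a pi bond for a sigma bond, with the ring partly refilling the vacant site, though short of a fully saturated product. The saddle was pictured with the metal keeping contact with the migrating carbon, its bond only a little stretched.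

The calculation gave this saddle point. At the transition state C6-C2 comes to 2.03 Å; it is 2.68 Å at the start and 1.52 Å at the end, and for C6-C2 at the saddle the guess, 2.03 Å, equals what was computed. Pd3-C6 passes from 2.06 Å at the start to 2.14 Å in the transition structure, and the guess for Pd3-C6 in the transition state, 2.13 Å, came out 0.01 Å too short. Pd3-C2 goes from 2.34 Å through 2.32 Å at the transition state to 2.79 Å, and C4-C2 goes from 1.36 Å through 1.43 Å at the saddle point to 1.54 Å. Pd3-P1 is 2.29 Å at the transition state, against 2.35 Å at the start and 2.22 Å at the end, and at the start Pd3-P5 is 2.26 Å, at the saddle point 2.29 Å, at the end 2.36 Å. The angle C6-Pd3-C4 goes from 108° at the start to 91° in the transition state. OrbMol v2 imitates ωB97M-V/def2-TZVPD, and a small network taught at this level on similar steps corrected its electronic energies. Pd3-C4 is 2.14 Å at the transition state and 2.10 Å at the end. The scale is gas-phase electronic energy, from the starting form. This step has a 7.7 kcal/mol barrier. One starting conformer underlies the barrier. The guess of 15.0 kcal/mol for the barrier turned out 7.3 kcal/mol too high. The end lies 24.6 kcal/mol below the start, which gives a barrier that comes to 32.3 kcal/mol for the way back. The guess of -14.0 kcal/mol for end minus start ended up 10.6 kcal/mol too high.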